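`N#CC[C:6](/[CH:2]=[CH:4]/CCC[CH:8]=[CH2:9])=[CH2:7]`

A: Two bonds have to be made, C4-C8 and C7-C9, in `N#CC[C:6](/[CH:2]=[CH:4]/CCC[CH:8]=[CH2:9])=[CH2:7]>>N#CC[C:6]1=[CH:2][C@@H:4]2CCC[C@@H:8]2[CH2:9][CH2:7]1`. Neither side of the drawing shows a carbon chain cut apart.

B: What gives way, then?

A: The double bonds. C4-C2, C6-C7 and C8-C9 each drop to a single bond, and C2-C6 rises to a double bond.

B: And the rings in the product?

A: C4 and C8 are linked through three methylene groups, so C4-C8 closes a five-membered ring. C7-C9 closes a six-membered ring of C2, C4, C6, C7, C9 and C8. C6 carries the methylene that bears the cyano group on both sides of the arrow.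

B: What do you call the step?

A: The step drawn here, read from left to right, is an intramolecular Diels-Alder reaction.

B: Where do the structures come from?

A: The saddle point and the minima on both sides were optimised at B3LYP-D3(BJ)/def2-SVP, and every other level is a single point on those geometries. At the saddle point the ring fusion is cis.

B: So the questions are open. How high is the barrier, what is the reaction energy, and how far does each differ from level to level?

A: Here the level is B3LYP-D3(BJ)/def2-SVP in the gas phase, energies are told in electronic energy and a barrier is measured from the reactant at its lowest located minimum, save where something else is named. The calculation gives a barrier of 21.4 kcal/mol in electronic energy above the reactant at its lowest located minimum at B3LYP-D3(BJ)/def2-SVP in the gas phase. Beside it stands a reaction energy of -35.9 kcal/mol in electronic energy between the reactant and the product, each at its lowest located minimum at B3LYP-D3(BJ)/def2-SVP in the gas phase.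

B: Now another basis set: B3LYP-D3(BJ)/6-31G(d)?

A: The step has a barrier of 21.0 kcal/mol in electronic energy above the reactant at its lowest located minimum at B3LYP-D3(BJ)/6-31G(d)//B3LYP-D3(BJ)/def2-SVP in the gas phase. The reaction comes with a reaction energy of -36.2 kcal/mol in electronic energy between the reactant and the product, each at its lowest located minimum at B3LYP-D3(BJ)/6-31G(d)//B3LYP-D3(BJ)/def2-SVP in the gas phase. From B3LYP-D3(BJ)/def2-SVP to B3LYP-D3(BJ)/6-31G(d)//B3LYP-D3(BJ)/def2-SVP the barrier, counted from the reactant at its lowest located minimum, moves by 0.4 kcal/mol: the two values count as about the same; both barriers are in electronic energy in the gas phase.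

B: And B3LYP/6-31G(d)?

A: Here we have a barrier of 26.0 kcal/mol in electronic energy above the reactant at its lowest located minimum at B3LYP/6-31G(d)//B3LYP-D3(BJ)/def2-SVP in the gas phase. The reaction carries a reaction energy of -33.9 kcal/mol in electronic energy between the reactant and the product, each at its lowest located minimum at B3LYP/6-31G(d)//B3LYP-D3(BJ)/def2-SVP in the gas phase. From B3LYP-D3(BJ)/def2-SVP to B3LYP/6-31G(d)//B3LYP-D3(BJ)/def2-SVP the barrier, counted from the reactant at its lowest located minimum, rises by 4.6 kcal/mol; both barriers are in electronic energy in the gas phase.

B: On to M06-2X/6-31G(d).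

A: That calculation yields a barrier of 23.5 kcal/mol in electronic energy above the reactant at its lowest located minimum at M06-2X/6-31G(d)//B3LYP-D3(BJ)/def2-SVP in the gas phase. Next to it comes a reaction energy of -41.6 kcal/mol in electronic energy between the reactant and the product, each at its lowest located minimum at M06-2X/6-31G(d)//B3LYP-D3(BJ)/def2-SVP in the gas phase. From B3LYP-D3(BJ)/def2-SVP to M06-2X/6-31G(d)//B3LYP-D3(BJ)/def2-SVP the barrier, counted from the reactant at its lowest located minimum, rises by 2.1 kcal/mol; both barriers are in electronic energy in the gas phase.

B: What about M06-2X/6-311+G(d,p)?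

A: The saddle point now stands at a barrier of 25.2 kcal/mol in electronic energy above the reactant at its lowest located minimum at M06-2X/6-311+G(d,p)//B3LYP-D3(BJ)/def2-SVP in the gas phase. For the product the figure is a reaction energy of -37.4 kcal/mol in electronic energy between the reactant and the product, each at its lowest located minimum at M06-2X/6-311+G(d,p)//B3LYP-D3(BJ)/def2-SVP in the gas phase. From B3LYP-D3(BJ)/def2-SVP to M06-2X/6-311+G(d,p)//B3LYP-D3(BJ)/def2-SVP the barrier, counted from the reactant at its lowest located minimum, rises by 3.8 kcal/mol; both barriers are in electronic energy in the gas phase.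

B: And PBE0-D3(BJ)/def2-TZVP?

A: There the step shows a barrier of 20.6 kcal/mol in electronic energy above the reactant at its lowest located minimum at PBE0-D3(BJ)/def2-TZVP//B3LYP-D3(BJ)/def2-SVP in the gas phase. With it goes a reaction energy of -42.4 kcal/mol in electronic energy between the reactant and the product, each at its lowest located minimum at PBE0-D3(BJ)/def2-TZVP//B3LYP-D3(BJ)/def2-SVP in the gas phase. From B3LYP-D3(BJ)/def2-SVP to PBE0-D3(BJ)/def2-TZVP//B3LYP-D3(BJ)/def2-SVP the barrier, counted from the reactant at its lowest located minimum, moves by 0.8 kcal/mol: the two values count as about the same; both barriers are in electronic energy in the gas phase.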